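`C[C:6]1(C)[C:3](C2OCCO2)=[CH:8][CH2:9][S:1]1(=O)=O`

C6-S1 and C9-S1 are the two bonds that have to break, and we write them on the board inside the whole change: `C[C:6]1(C)[C:3](C2OCCO2)=[CH:8][CH2:9][S:1]1(=O)=O>>C[C:6](C)=[C:3](C1OCCO1)[CH:8]=[CH2:9].O=[S:1]=O`. Both of these bonds end on S1, which leaves with its two oxygens. Let us read the left side slowly. The ring there has five atoms. C6 carries two methyl groups, C3 carries the dioxolane ring, and C9 is a methylene end. Going across the arrow, C6-C3 rises to a double bond, C8-C9 rises to a double bond, and C3-C8 drops to a single bond.

The step drawn here, read from left to right, is a cheletropic loss of sulfur dioxide from a 3-sulfolene to a diene.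

Now we put our questions up. How high is the saddle point of this step? When one of us quotes "the barrier", which number is meant? How far does that number move when the geometries stay put and the level of theory changes? And where does the step end?

Before any height goes on the board, we fix our convention: unless the sentence names something else, read every energy as electronic energy at ωB97M-V/def2-TZVP on geometries from B3LYP-D3(BJ)/def2-SVP in the gas phase and every barrier as measured from the reactant at its lowest located minimum. The saddle point stands at a barrier of 37.8 kcal/mol above the reactant at its lowest located minimum, in electronic energy at ωB97M-V/def2-TZVP//B3LYP-D3(BJ)/def2-SVP in the gas phase.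

That is one correct answer, and the same saddle point carries others. Let us write them in a row: level after level on the same structures (the saddle point and the minima on both sides, from B3LYP-D3(BJ)/def2-SVP), the barrier in electronic energy above the reactant at its lowest located minimum in the gas phase reads 22.5 kcal/mol at B3LYP-D3(BJ)/def2-SVP, 25.9 kcal/mol at B3LYP/6-31G(d), 34.1 kcal/mol at M06-2X/6-31G(d), 32.4 kcal/mol at ωB97X-D/def2-SVP and 37.8 kcal/mol at ωB97M-V/def2-TZVP.

Now we take the level that produced the geometries as our line to measure from, and we go through three of the others in turn. Starting at the top, set against B3LYP-D3(BJ)/def2-SVP, B3LYP/6-31G(d)//B3LYP-D3(BJ)/def2-SVP raises the barrier, counted from the reactant at its lowest located minimum, by 3.4 kcal/mol; both barriers are in electronic energy in the gas phase. Next, set against B3LYP-D3(BJ)/def2-SVP, M06-2X/6-31G(d)//B3LYP-D3(BJ)/def2-SVP raises the barrier, counted from the reactant at its lowest located minimum, by 11.6 kcal/mol; both barriers are in electronic energy in the gas phase. Then, set against B3LYP-D3(BJ)/def2-SVP, ωB97X-D/def2-SVP//B3LYP-D3(BJ)/def2-SVP raises the barrier, counted from the reactant at its lowest located minimum, by 9.9 kcal/mol; both barriers are in electronic energy in the gas phase.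

That leaves the right side of the arrow, with the diene `C=CC(=C(C)C)C1OCCO1` and the small molecule `O=S=O`. Where does the step lead in energy?

The step shows a reaction energy that comes to 1.5 kcal/mol between the minima at the two ends of the path, in electronic energy at B3LYP-D3(BJ)/def2-SVP in the gas phase.

The step carries a reaction energy that comes to 13.7 kcal/mol between the minima at the two ends of the path, in electronic energy at ωB97M-V/def2-TZVP//B3LYP-D3(BJ)/def2-SVP in the gas phase.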